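In `N[c:7]1[cH:1][n:6][nH][c:4]1O` the ring is five-membered as drawn, with an amino group on C7 and a hydroxyl group on C4. In the product `N[C:7]1=[CH:1][N:6]2N[C:4]21O` one bond has been added. C4-N6 forms across the ring, and nothing breaks. C4 and N6 were both already joined to the unlabelled ring nitrogen that bears a hydrogen, so the new bond closes a three-membered ring and leaves a four-membered ring made of C4, C7, C1 and N6 beside it. In the drawings the double bond ends up between C7 and C1, while the product shows C4-C7 and C1-N6 as single lines. Which other reactions change the same bonds?

The members of the class share this much: C4-N6 forms, and C4-C7 and C7-C1 and C1-N6 change their bond order, from one reactant molecule, in the RGD1 data set, computed anew at B3LYP-D3(BJ)/def2-SVP. Nothing else is shared by rule. The numbers of the class are counted over the 43 reactions of this class from the RGD1 data set that we have computed anew, each with a path of our own that joins its two ends.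

With a set of relatives at hand, geometry is the first thing to ask about. How close do C4 and N6 stand at the saddle points of these relatives? Across the set the calculations give a median C4-N6 length of 1.88 Å at the transition states of the class, and toward the short end a 10th-percentile C4-N6 length of 1.82 Å.

What does that say for the present molecule, if its own saddle point is left aside? For the closing bond, the class card's estimate of 1.88 Å for C4-N6 at the transition state, made without this reaction, came out 0.02 Å too short. The optimised saddle point of this reaction has C4-N6 measuring 1.90 Å at the transition state, with the reacting atoms C4 and N6 in a ring of three with the bridging nitrogen. Where on the path does this point lie? By the calculation, the transition state is early.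

Now the energies, and a convention is needed for them: barriers are counted from the minimum at the reactant end of the path; unless something else is named they are given in electronic energy, in the gas phase, at ωB97M-V/def2-TZVP//B3LYP-D3(BJ)/def2-SVP.

How high do the relatives climb? The anchor is a median barrier of the class of 95.5 kcal/mol in electronic energy above the minimum at the reactant end of the path. How wide is the spread around it? At one end stands a 10th-percentile barrier of the class of 81.3 kcal/mol, and at the other a 90th-percentile barrier of the class of 104.3 kcal/mol.

What does the card say for this reaction in advance? As it came out, the class card's estimate of 95.4 kcal/mol for the barrier in electronic energy above the minimum at the reactant end of the path at ωB97M-V/def2-TZVP//B3LYP-D3(BJ)/def2-SVP in the gas phase, made without this reaction, came out 2.5 kcal/mol too low.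

How good is such a number when the same procedure is tried on the relatives themselves? The test yields a mean absolute error of 6.6 kcal/mol for the card's own estimate of the barrier in electronic energy (the median of the other members), each member left out in turn. Counted another way, for 23% of the members the left-out estimate lies within two kcal/mol of the calculated barrier.

Last comes what this reaction's own path holds. From `Nc1cn[nH]c1O` to the saddle point the calculation finds a 97.9 kcal/mol barrier in electronic energy above the minimum at the reactant end of the path at ωB97M-V/def2-TZVP//B3LYP-D3(BJ)/def2-SVP in the gas phase. And where does the bicyclic product `NC1=CN2NC12O` end up? Between the two ends lies a reaction energy of 72.4 kcal/mol in electronic energy between the minima at the two ends of the path at ωB97M-V/def2-TZVP//B3LYP-D3(BJ)/def2-SVP in the gas phase.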